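Notes to self on this pair of acyl shifts. Start with the drawing: `C[C:9](=[O:7])/[CH:6]=[CH:4]\[O:5][C:2](=O)C1CC1>>C/[C:9]([O:7][C:2](=O)C1CC1)=[CH:6]/[CH:4]=[O:5]`. The other member is `C[C:9](=[O:7])/[CH:6]=[CH:4]\[O:5][CH:2]=O`. The group that varies sits on C2, the ester carbon: a cyclopropyl ring in the first, a hydrogen in the second. So the change stands directly on an atom that gains one bond and loses one. O7-C2 forms and O5-C2 breaks. O5 sits on C4, O7 is the carbonyl oxygen on C9, C6 links C4 to C9, and a methyl group stays on C9 in both members. Along the chain, C9-C6 rises to a double bond, C4-O5 rises to a double bond, O7-C9 drops to a single bond and C6-C4 drops to a single bond.

The forecaster pictured the step as addition of O7 to a carbonyl carbon. The forecaster reasoned that the barrier should hang on how electrophilic C2 is. With a hydrogen on C2, the formyl carbon should be open to attack, with no donating group to soften it. The cyclopropyl ring was thought to donate into the carbonyl. That donation would settle the planar ester, and the gain should be lost as C2 pyramidalizes. The forecaster concluded that the hydrogen member would have the lower barrier, and it guessed a size for the gap.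

Barriers are counted from the reactant at its lowest located minimum; unless something else is named they are given in electronic energy, in the gas phase, at ωB97M-V/def2-TZVP//B3LYP-D3(BJ)/def2-SVP. On the ordering of the pair, the blind forecast that the hydrogen member would have the lower barrier holds: the barrier in electronic energy above the reactant at its lowest located minimum at ωB97M-V/def2-TZVP//B3LYP-D3(BJ)/def2-SVP in the gas phase for the cyclopropyl member, 19.3 kcal/mol, is higher than that for the hydrogen member, 15.9 kcal/mol. The blind forecast of 4.0 kcal/mol for the gap by which the hydrogen member would lie below the other, both barriers taken in electronic energy above the reactant at its lowest located minimum at ωB97M-V/def2-TZVP//B3LYP-D3(BJ)/def2-SVP in the gas phase, came out 0.6 kcal/mol too large, which counts as a hit. With the ring on C2 in place of the hydrogen, the barrier in electronic energy above the reactant at its lowest located minimum at ωB97M-V/def2-TZVP//B3LYP-D3(BJ)/def2-SVP in the gas phase of the cyclopropyl member lies 3.4 kcal/mol above that of the hydrogen member.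

Now the two transition states, looking at the bonds that end on C2. Bond orders are Wiberg bond orders in the IAO basis, at B3LYP-D3(BJ)/def2-SVP. Taking O7-C2 and O5-C2 across the pair, the two members are about the same in the mean share of their change in bond order that the two forming and breaking bonds have made, the share of its change in bond order that O7-C2 has made and the share of its change in bond order that O5-C2 has made, all at the transition state. On position along the path, the transition state is central in both members. Next, how evenly the bonds change: the synchronicity at the transition state of the hydrogen member, 1.00, is larger than that at the transition state of the cyclopropyl member, 0.94. As for where the step ends, the reaction energy in electronic energy between the separate, relaxed molecules of the two sides at ωB97M-V/def2-TZVP//B3LYP-D3(BJ)/def2-SVP in the gas phase for the hydrogen member, 2.7 kcal/mol, and that for the cyclopropyl member, 2.9 kcal/mol, are about the same. Last, the barriers once again: the barrier in electronic energy above the reactant at its lowest located minimum at B3LYP-D3(BJ)/def2-SVP in the gas phase for the hydrogen member, 14.5 kcal/mol, is lower than that for the cyclopropyl member, 17.2 kcal/mol.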